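`CC(C)(C)[N+:9](=[CH2:5])[O-:3].CO[C:7]#[CH:2]`

A tert-butyl group sits on N9 of the nitrone `CC(C)(C)[N+:9](=[CH2:5])[O-:3]`; N9 is also bonded to O3 and, by a double bond, to the methylene end C5. N9 bears a formal positive charge and O3 a formal negative charge. The alkyne `CO[C:7]#[CH:2]` carries a methoxy group on C7, and its other triple-bond carbon, C2, bears one hydrogen. The reaction as drawn is `CC(C)(C)[N+:9](=[CH2:5])[O-:3].CO[C:7]#[CH:2]>>CO[C:7]1=[CH:2][CH2:5][N:9](C(C)(C)C)[O:3]1`. As drawn, from left to right, this step is a 1,3-dipolar cycloaddition of a nitrone to an alkyne. The nitrone presents two ends to the alkyne: C5, which bears two hydrogens, and O3, which is bonded to N9 alone. Each end meets one alkyne carbon. C5 meets C2, the carbon with the hydrogen, and O3 meets C7, the carbon with the methoxy group. Two bonds form, C5-C2 and O3-C7. C5-N9 drops to a single bond, and C2-C7 drops to a double bond. No atom leaves and no hydrogen moves, and the two molecules become one. At the saddle point the reacting atoms O3, N9, C5, C2 and C7 form a ring of five atoms. The product `CO[C:7]1=[CH:2][CH2:5][N:9](C(C)(C)C)[O:3]1` is a neutral molecule with a new five-membered ring: C7 now bears the methoxy group and O3 and stands at one end of the ring's carbon-carbon double bond, and N9 is an uncharged ring nitrogen bearing the tert-butyl group. Both barriers are electronic energies in the gas phase, counted from the separated molecules, on geometries from B3LYP-D3(BJ)/def2-SVP. This step's barrier reads 5.7 kcal/mol at B3LYP-D3(BJ)/def2-SVP and 10.4 kcal/mol at B3LYP-D3(BJ)/def2-TZVP, a move by +4.7 kcal/mol. Of its class 194 steps are computed alike: for them that move has a median of +4.6 kcal/mol, and eight of ten lie between +3.8 kcal/mol and +5.4 kcal/mol: this step lies inside that span. In eight of ten or more of these steps the class's median, added to the barrier at B3LYP-D3(BJ)/def2-SVP, gave the barrier at B3LYP-D3(BJ)/def2-TZVP to within 0.8 kcal/mol: on a next step of the class computed alike allow for that much. This step's own sum, 10.3 kcal/mol, misses its barrier at B3LYP-D3(BJ)/def2-TZVP by 0.1 kcal/mol: within the allowance.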